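Let us begin with what sits on the reacting atoms in the drawing on the board, `CC[S@:2](=O)C1OCCO1.C[C:8](=[O:3])[O:9][OH:7]>>CC[S@:2](=O)(C1OCCO1)=[O:7].C[C:8]([OH:3])=[O:9]`. Partner A is `CC[S@:2](=O)C1OCCO1`, which bears S2, and partner B is `C[C:8](=[O:3])[O:9][OH:7]`, which bears H7, O3, O7, C8 and O9. S2 carries an ethyl group, an oxo oxygen and a ring carbon flanked by two oxygens. That ring has five members. On the other partner, O7 is the terminal oxygen of the peroxide and bears H7, while O9 links it to C8. C8 also carries a methyl group and the double-bonded O3.

As drawn, from left to right, this step is an oxidation of a sulfoxide to a sulfone by a peracid.

We can count the changes from the drawing. Two bonds form, S2-O7 and H7-O3, and two break, O7-H7 and O7-O9. Meanwhile O9-C8 rises to a double bond and C8-O3 drops to a single bond.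

We also need a yardstick for how far each bond has come. By bond order is meant the Wiberg bond order in the IAO basis, at B3LYP-D3(BJ)/def2-SVP.

The forecaster reasoned that the oxo group on S2 would withdraw density from sulfur. It reasoned that the two ring oxygens on the neighbouring carbon would lower the lone pair energy further and that the ethyl group would add only mild donation. The forecaster concluded that the barrier of this step should reflect that weakened sulfur.

For the proton, the forecaster expected the motion of H7 to lag the changes at S2-O7 and O7-O9. It pictured H7 still essentially bonded to O7 with O7-H7 only slightly stretched. H7-O3 should be an incipient contact with only part of its eventual order. The forecaster reasoned that the complex would already give H7-O3 some order, and it concluded that H7-O3 would be the more advanced of the two.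

Now we go to the transition state. At the saddle point we find a single imaginary frequency of 314i cm-1. The optimised structure has lengths of 2.20 Å for S2-O7 and 1.72 Å for H7-O3 and 1.00 Å for O7-H7 and 1.76 Å for O7-O9 at the transition state. Beside these we set O7-O9 at 1.43 Å at the reactant end of the path and O7-H7 at 0.99 Å. The blind forecast of 1.50 Å for H7-O3 at the transition state was 0.22 Å too short. The forecast of 1.03 Å for O7-H7 was 0.03 Å too long, which counts as a hit.

And what moves across the saddle? O7-O9 makes up 54% of the stretching of the four forming and breaking bonds in the imaginary mode, and S2-O7 makes up 43% of the stretching of the four forming and breaking bonds in the imaginary mode.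

How far has each bond come? O7-O9 has made 43% of its change in bond order at the transition state, and S2-O7 has made 27% of its change in bond order. On the proton's side, H7-O3 has made 10% of its change in bond order, and O7-H7 has made 6% of its change in bond order. The blind forecast that H7-O3 would be further along than O7-H7 at the transition state does not hold: H7-O3 and O7-H7 are about equally far along at the transition state. Along the path O7-O9 changes before S2-O7. Along the path the bonds change in one stage. The four forming and breaking bonds have made 22% of their change in bond order on average at the transition state, and the transition state is early.

Which pairing of frontier orbitals lies closer? The gap from the HOMO of partner B to the LUMO of partner A at B3LYP-D3(BJ)/def2-SVP, 8.4 eV, is larger than the gap from the HOMO of partner A to the LUMO of partner B at B3LYP-D3(BJ)/def2-SVP, 5.5 eV.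

Now we turn to the energies. Energies are given in free energy (low modes after Grimme, 1 M) at ωB97M-V/def2-TZVP//B3LYP-D3(BJ)/def2-SVP in the gas phase, unless something else is named, and a barrier is counted from the complex of the two partners. The calculation gives a 21.3 kcal/mol barrier in free energy (low modes after Grimme, 1 M) above the complex of the two partners at ωB97M-V/def2-TZVP//B3LYP-D3(BJ)/def2-SVP in the gas phase. The blind forecast of 25.0 kcal/mol for the barrier in free energy (low modes after Grimme, 1 M) above the complex of the two partners at ωB97M-V/def2-TZVP//B3LYP-D3(BJ)/def2-SVP in the gas phase was 3.7 kcal/mol too high.

What does it cost, in electronic energy, to bend each partner into shape, and what comes back? The 6.0 kcal/mol of electronic energy to distort partner A, the 19.8 kcal/mol of electronic energy to distort partner B and the electronic interaction energy of -22.3 kcal/mol between them add up to the barrier of 3.5 kcal/mol in electronic energy above the separated molecules at B3LYP-D3(BJ)/def2-SVP in the gas phase.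

Where does the step end? The path closes with a reaction energy of -73.2 kcal/mol in free energy (low modes after Grimme, 1 M) between the minima at the two ends of the path at ωB97M-V/def2-TZVP//B3LYP-D3(BJ)/def2-SVP in the gas phase.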